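Notes to self: one cycloaddition, four paths, same two starting molecules.

Read the structures. In `C=CC[N+:2](=[CH2:4])[O-:3]`, N2 carries the allyl group, C4 is a methylene end double-bonded to N2, and O3 is the oxygen on N2. In `C1CC1[CH:8]=[CH2:5]`, C5 is a methylene end and C8 carries one hydrogen and the cyclopropyl group. C4 and O3 are the two ends that bond to the alkene carbons, so a five-membered ring with N2 in it closes.

The fork is which alkene carbon goes to which end. With the substituted carbon at carbon, C4-C8 and O3-C5 form: `C=CC[N+:2](=[CH2:4])[O-:3].C1CC1[CH:8]=[CH2:5]>>C=CC[N:2]1[CH2:4][C@@H:8](C2CC2)[CH2:5][O:3]1`. With the substituted carbon at oxygen, C4-C5 and O3-C8 form: `C=CC[N+:2](=[CH2:4])[O-:3].C1CC1[CH:8]=[CH2:5]>>C=CC[N:2]1[CH2:4][CH2:5][C@H:8](C2CC2)[O:3]1`. In the first orientation C8 ends up between C4 and C5. In the second, C8 ends up bonded to O3.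

Each orientation then goes by two names, exo and endo. At carbon, the exo path leads to `C=CCN1C[C@@H](C2CC2)CO1` and the endo path to `C=CCN1C[C@H](C2CC2)CO1`. At oxygen, the exo path leads to `C=CCN1CC[C@H](C2CC2)O1` and the endo path to `C=CCN1CC[C@@H](C2CC2)O1`. In each orientation the two products drawn are mirror images, and the hand drawn is arbitrary: each path gives both enantiomers. The reacting atoms form a ring of five atoms at all four transition states.

Open questions. How far has each new bond come at each transition state? How high is each barrier? What differs between the four transition states? What do the reaction energies do?

By bond order is meant the Wiberg bond order in the IAO basis, at B3LYP-D3(BJ)/def2-SVP. On all four paths C4-N2 drops to a single bond and C5-C8 drops to a single bond.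

Begin with the orientation at carbon, where C4-C8 and O3-C5 are the new bonds. C4-C8 has covered 41% of the way to its product bond order at the transition state of the exo substituted carbon at carbon path, and O3-C5 has covered 38% of the way to its product bond order. Same orientation, endo name: C4-C8 has covered 42% of the way to its product bond order at the transition state of the endo substituted carbon at carbon path, and O3-C5 has covered 38% of the way to its product bond order.

Now the orientation at oxygen, where C4-C5 and O3-C8 are the new bonds. C4-C5 has covered 41% of the way to its product bond order at the transition state of the exo substituted carbon at oxygen path, and O3-C8 has covered 31% of the way to its product bond order. Same orientation, endo name: C4-C5 has covered 42% of the way to its product bond order at the transition state of the endo substituted carbon at oxygen path, and O3-C8 has covered 33% of the way to its product bond order.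

Next, the heights. What follows is electronic energy at ωB97M-V/def2-TZVP on geometries from B3LYP-D3(BJ)/def2-SVP in the gas phase wherever nothing else is named, with each barrier counted from the separated molecules. The four paths line up in rising order of the barrier in electronic energy above the separated molecules at ωB97M-V/def2-TZVP//B3LYP-D3(BJ)/def2-SVP in the gas phase: the exo substituted carbon at oxygen path, 11.5 kcal/mol; the endo substituted carbon at oxygen path, 12.8 kcal/mol; the exo substituted carbon at carbon path, 14.1 kcal/mol, and the endo substituted carbon at carbon path, 14.3 kcal/mol, about the same. The series spans a range of 2.8 kcal/mol between the lowest and the highest value of the barrier in electronic energy above the separated molecules at ωB97M-V/def2-TZVP//B3LYP-D3(BJ)/def2-SVP in the gas phase in the series.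

Take the two paths at oxygen as a pair: the barrier in electronic energy above the separated molecules at ωB97M-V/def2-TZVP//B3LYP-D3(BJ)/def2-SVP in the gas phase of the exo substituted carbon at oxygen path lies 1.3 kcal/mol below that of the endo substituted carbon at oxygen path. The exo substituted carbon at oxygen path is favoured over the endo substituted carbon at oxygen path, of the paths computed. Across the two orientations, the barrier in electronic energy above the separated molecules at ωB97M-V/def2-TZVP//B3LYP-D3(BJ)/def2-SVP in the gas phase of the exo substituted carbon at carbon path lies 2.6 kcal/mol above that of the exo substituted carbon at oxygen path. Across the two extremes of the series, the barrier in electronic energy above the separated molecules at ωB97M-V/def2-TZVP//B3LYP-D3(BJ)/def2-SVP in the gas phase of the exo substituted carbon at oxygen path lies 2.8 kcal/mol below that of the endo substituted carbon at carbon path.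

What sets the transition states apart? Start with how evenly the two new bonds grow on each path. The calculation lists the paths in rising order of the synchronicity at the transition state: the exo substituted carbon at oxygen path, 0.86, and the endo substituted carbon at oxygen path, 0.88, about the same; the endo substituted carbon at carbon path, 0.94, and the exo substituted carbon at carbon path, 0.96, about the same. For the orientation at carbon, at the transition state of the endo substituted carbon at carbon path, C4-C8 and O3-C5 are about equally far along, and C4-C8 and O3-C5 are about equally far along at the transition state of the exo substituted carbon at carbon path.

And where does each transition state stand between the starting molecules and the product? The two forming bonds have made 39% of their change in bond order on average at the transition state of the exo substituted carbon at carbon path, and the transition state of the exo substituted carbon at carbon path is early. The two forming bonds have made 40% of their change in bond order on average at the transition state of the endo substituted carbon at carbon path, and the transition state of the endo substituted carbon at carbon path is central. The two forming bonds have made 36% of their change in bond order on average at the transition state of the exo substituted carbon at oxygen path, and the transition state of the exo substituted carbon at oxygen path is early. The two forming bonds have made 37% of their change in bond order on average at the transition state of the endo substituted carbon at oxygen path, and the transition state of the endo substituted carbon at oxygen path is early.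

Now the products. The four paths line up in rising order of the reaction energy in electronic energy between the separate, relaxed molecules of the two sides at ωB97M-V/def2-TZVP//B3LYP-D3(BJ)/def2-SVP in the gas phase: the exo substituted carbon at oxygen path, -36.3 kcal/mol, and the endo substituted carbon at oxygen path, -35.7 kcal/mol, about the same; the exo substituted carbon at carbon path, -33.6 kcal/mol, and the endo substituted carbon at carbon path, -33.3 kcal/mol, about the same. Within each orientation, the small gap between the exo and endo reaction energies can only come from the conformers computed.

Does the reaction energy go along with the barrier here?

Among the four paths, in every pair that differs in both, the lower barrier in electronic energy above the separated molecules at ωB97M-V/def2-TZVP//B3LYP-D3(BJ)/def2-SVP in the gas phase goes with the lower reaction energy between the separate, relaxed molecules of the two sides; in one further pair the barrier differs though the reaction energy does not.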